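In `O=Cc1ccc(/[N:5]=[CH:6]/[O:8][c:2]2ccccc2)cc1>>O=Cc1ccc([N:5]([CH:6]=[O:8])[c:2]2ccccc2)cc1`, C2-N5 is the bond to make and C2-O8 is the bond to break.

The step drawn here, read from left to right, is a Chapman rearrangement.

What is the molecule on the left? It is an aryl imidate. N5 carries a benzene ring with an aldehyde group in the para position, and N5 is double-bonded to C6. C6 bears one hydrogen and a single bond to O8. O8 is bonded to C2, a ring carbon of an unsubstituted phenyl group.

What is the molecule on the right? It is a formamide with two aryl groups on its nitrogen, and it is an isomer of the molecule on the left. N5 has three neighbours here: the aldehyde-bearing ring, C2 of the phenyl group, and C6. C6 and O8 make up the formyl group on N5, and O8 has C6 as its sole neighbour.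

Which atom changes its partner? C2 passes from O8 to N5. C2-N5 is the new bond and C2-O8 is lost.

What happens between N5, C6 and O8? O8-C6 rises to a double bond and C6-N5 drops to a single bond.

What sits at the reacting atoms? C2 bears no hydrogen, and its two ring neighbours are carbons that each bear one. N5 bears no hydrogen on either side.

The energies are electronic, in the gas phase; one set of geometries, optimised at B3LYP-D3(BJ)/def2-SVP, serves both levels; reaction energies are differences between the reactant and the product, each at its lowest located minimum.

From B3LYP/def2-SVP to B3LYP-D3(BJ)/def2-SVP this step's reaction energy goes from -14.2 kcal/mol to -17.5 kcal/mol: the reaction energy shifts by -3.3 kcal/mol.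

For this class (151 counted steps), the median shift is -2.4 kcal/mol, with eight of ten between -3.4 kcal/mol and -1.7 kcal/mol; this step is among those counted and lies inside that span.

With a further step of this class in hand, the estimate of the reaction energy at B3LYP-D3(BJ)/def2-SVP is the value at B3LYP/def2-SVP less 2.4 kcal/mol, with a margin of 1.0 kcal/mol (how far that span reaches from its median); what the margin covers is the shift's spread among the counted steps, not the error of either level.

This step by the rule: -14.2 kcal/mol less 2.4 kcal/mol comes to -16.6 kcal/mol, against -17.5 kcal/mol at B3LYP-D3(BJ)/def2-SVP; the two values lie 0.9 kcal/mol apart, inside the margin.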